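Both paths start from one molecule, `Cl[C:2][CH2:4]c1ccc(Br)cc1`, and both carry out one reorganisation, written for the E-alkene path as `Cl[C:2][CH2:4]c1ccc(Br)cc1>>Cl/[CH:2]=[CH:4]/c1ccc(Br)cc1`. A benzene ring in this structure carries bromine and, opposite to it, a two-carbon chain. C4 is the carbon bound to the ring; its other neighbours are C2 and two hydrogens, one of which is H4. C2 carries chlorine and C4, and as drawn it has no hydrogen and no further neighbour.

The drawn change is short to state. H4 moves from C4 to C2: H4-C2 forms, H4-C4 breaks, and in the same step C4-C2 rises to a double bond. These three changes belong to both paths. C2 ends with three neighbours, the chlorine, the former H4 and C4, while C4 keeps the ring, C2 and one hydrogen. Nothing is drawn as changing at the ring or at the bromine.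

C4-C2 is a single bond in the drawn reactant, so that molecule is neither an E-alkene nor a Z-alkene. The name appears with the double bond. The two products hold the same atoms, joined in the same way, and they go by different names: `Cl/C=C/c1ccc(Br)cc1` is the E-alkene and `Cl/C=C\c1ccc(Br)cc1` is the Z-alkene. In the E-alkene the chlorine and the ring stand on opposite sides of the double bond; in the Z-alkene they stand on the same side.

Several questions are open at this fork. How high is the barrier on each path? How far have the two bonds to the moving hydrogen come at each saddle point? How do the two alkenes compare in reaction energy? And what happens to the gap between the barriers at the level used for the geometries?

The heights come next. What follows is electronic energy at ωB97M-V/def2-TZVP on geometries from B3LYP-D3(BJ)/def2-SVP in the gas phase wherever nothing else is named, with each barrier counted from the reactant at its lowest located minimum. Each path passes through its own transition state, and in the calculation, going from the E-alkene path to the Z-alkene path raises the barrier in electronic energy above the reactant at its lowest located minimum at ωB97M-V/def2-TZVP//B3LYP-D3(BJ)/def2-SVP in the gas phase by 2.2 kcal/mol, from 8.1 kcal/mol to 10.3 kcal/mol. On these barriers, the E-alkene path is favoured over the Z-alkene path, of the paths computed.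

What do the two saddle points look like in terms of bonding? By bond order is meant the Wiberg bond order in the IAO basis, at B3LYP-D3(BJ)/def2-SVP. Measured in this way, the two paths are about the same in the mean share of their change in bond order that the two forming and breaking bonds have made, the share of its change in bond order that H4-C2 has made, the share of its change in bond order that H4-C4 has made and the synchronicity, all at the transition state.

The next quantity belongs to the far end of each path, the drawn alkene. For the conversion of the shared reactant into each product, the reaction energy in electronic energy between the separate, relaxed molecules of the two sides at ωB97M-V/def2-TZVP//B3LYP-D3(BJ)/def2-SVP in the gas phase on the E-alkene path, -60.0 kcal/mol, and that on the Z-alkene path, -59.2 kcal/mol, are about the same.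

The last question concerns the level that supplied the geometries, where the calculation has a barrier for each path as well: the barrier in electronic energy above the reactant at its lowest located minimum at B3LYP-D3(BJ)/def2-SVP in the gas phase on the Z-alkene path, 9.6 kcal/mol, is higher than that on the E-alkene path, 8.5 kcal/mol.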